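`C=[C:6](C)[C:5](C)(O)[N:1]=[C:7]=O`

C6-C7 has to form and C5-C6 has to break in the step drawn as `C=[C:6](C)[C:5](C)(O)[N:1]=[C:7]=O>>C=[C:6](C)[C:7](=O)/[N:1]=[C:5](/C)O`. Steps of two public data sets, computed anew, with the same pattern of forming, breaking and order-changing bonds between the same elements make up its class. Take the reactant in three parts. C5 is its saturated centre, a carbon with four different neighbours: a methyl group, a hydroxyl group, N1 and C6. It carries no hydrogen. C6 is the inner alkene carbon of an isopropenyl group: it has a methyl group, a double bond to a terminal methylene, and its single bond to C5. N1 belongs to an isocyanate group, double-bonded to C7, and C7 is double-bonded to an oxygen as well, so C7 has just two neighbours, N1 and that oxygen. The molecule contains no ring, and no formal charges are drawn on either side of the step. Now the change, as the drawings give it: one shift of the isopropenyl group across N1, from C5 to C7, with C6 as the attached atom. C5-C6 breaks and C6-C7 forms. C5-N1 rises to a double bond and N1-C7 drops to a single bond. Worth remembering: N1 stays bonded to both C5 and C7 on both sides of the step. The alkene of the isopropenyl group is drawn in both structures, and the hydroxyl hydrogen stays on its oxygen, so no hydrogen moves here. New in the product is a carbonyl carbon C7 bearing the isopropenyl group, its oxygen and N1, and a C5 bearing its methyl and hydroxyl groups plus the double bond to N1. At the saddle point the reacting atoms C5, C6, C7 and N1 form a ring of four atoms. Counted from the minimum at the reactant end of the path: electronic energies, gas phase, geometries from B3LYP-D3(BJ)/def2-SVP throughout. -0.6 kcal/mol: by so much this step's barrier moves from B3LYP/def2-SVP, 65.3 kcal/mol, to B3LYP-D3(BJ)/def2-SVP, 64.7 kcal/mol. Its class, 135 steps computed alike, has a median of -0.6 kcal/mol for that change, with eight of ten from -1.4 kcal/mol to +0.3 kcal/mol: this step lies inside that span. For a next step of this class computed alike: add the class's median to the barrier at B3LYP/def2-SVP and allow for 0.9 kcal/mol: in eight of ten or more of these steps the sum lay that near the barrier at B3LYP-D3(BJ)/def2-SVP. For this step too the sum came within the allowance: 64.7 kcal/mol, 0.0 kcal/mol from its barrier at B3LYP-D3(BJ)/def2-SVP; taken as it is, the barrier at B3LYP/def2-SVP misses that at B3LYP-D3(BJ)/def2-SVP by 0.6 kcal/mol; this step is one of the 135 steps counted.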